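`COc1ccc2c(c1)[C:4](=[O:5])[C@H](c1ccccc1OC)CC2.[RuH:1]<-1<-2<-3<-4<-5<-6([N](S(C)(=O)=O)CC[NH2:3]1)<-[c]1(C)[cH]2[c]6(C)[cH]3[c]5(C)[cH]41`

I begin with the ketone. It has no bond to Ru1. Its carbonyl carbon C4 carries O5 and sits in a saturated ring fused to a methoxy-bearing benzene ring, and the ring carbon bonded to C4 bears an ortho-methoxyphenyl group. This is the step:

`COc1ccc2c(c1)[C:4](=[O:5])[C@H](c1ccccc1OC)CC2.[RuH:1]<-1<-2<-3<-4<-5<-6([N](S(C)(=O)=O)CC[NH2:3]1)<-[c]1(C)[cH]2[c]6(C)[cH]3[c]5(C)[cH]41>>COc1ccc2c(c1)[C@H:4]([OH:5])[C@H](c1ccccc1OC)CC2.[Ru:1]<-1<-2<-3<-4<-56([NH:3]CC[N]6S(=O)(=O)C)<-[cH]6[c]1([cH]5[c]4([cH]2[c]36C)C)C`

The change drawn is a transfer of two hydrogens, one from ruthenium and one from nitrogen, to a carbonyl group. At the start Ru1 holds mesitylene and a mesylated ethylenediamine. I read the hydride H1 on Ru1. H3 sits on N3, the nitrogen without the sulfonyl group. Energies and geometries stem from a neural network potential, OrbMol v2. In the drawing C4-H1 and O5-H3 form while Ru1-H1 and N3-H3 break. The two molecules lie together as one complex at the start and at the end. The aromatic ring on C4 faces the ring ligand of Ru1, and the opposite arrangement was not computed.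

The forecaster was given the structures, the type of step, the method and a remark on the start, and no number. The forecaster reasoned that H1 and H3, on adjacent positions, would add across the carbonyl in one concerted, asynchronous step outside the metal's inner sphere, with the hydride leading and the proton held largely on N3 while O5 tugged at it. It judged that the electron-rich mesitylene made the hydride more available and that the mesyl group, by withdrawing electrons from its sulfonamide nitrogen, made H3 more acidic and steadied the amido form, both lowering the barrier. It weighed against these a carbonyl conjugated with a methoxy-bearing ring and an ortho-methoxyphenyl neighbour that crowded the approach, and it reasoned that a weak attractive contact between the aromatic ring on C4 and the mesitylene would win back part of that cost. Counting from a bound minimum, it expected a modest barrier. It expected a reaction energy around neutral, leaning downhill, as the lost ruthenium-hydrogen bond and carbonyl conjugation were repaid by the alcohol, the amido form and the retained contact. It pictured a saddle point early with respect to the metal, with Ru1-H1 stretched only a little and C4-H1 still long.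

Now I turn to the energies. OrbMol v2 approximates ωB97M-V/def2-TZVPD, and a small network taught at this level on similar steps corrected the electronic energies. Zero-point energy is missing from the electronic energies, while a hydrogen moves in this step. Counting starts at the starting minimum, with gas-phase electronic energy. I find a climb of 18.4 kcal/mol to the saddle point. The start is one located arrangement of the partners, in one conformer, which need not be the lowest. The guess of 9.0 kcal/mol for the barrier came out 9.4 kcal/mol too low. Counted from the start, the final form is 9.8 kcal/mol higher. The same profile gives a return barrier of 8.6 kcal/mol. The guess of -1.0 kcal/mol for end minus start turned out 10.8 kcal/mol too low.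

Then I look at the geometry. At the saddle point the hydride lies nearer to carbon than to the metal but still bridges both, and the proton is on the move. I take the hydride first. C4-H1 measures 1.22 Å in the transition structure. The guess of 1.52 Å for C4-H1 at the transition state was 0.30 Å too long. Ru1-H1 stands at 1.87 Å in the transition structure. The forecast of 1.73 Å for Ru1-H1 in the transition structure proved 0.14 Å too short. The proton comes next. N3-H3 is 1.20 Å at the saddle, and at the saddle point O5-H3 comes to 1.29 Å. Now the atoms around them. O5-C4 measures 1.33 Å in the transition structure, and Ru1-N3 reads 2.09 Å at the saddle. Two angles complete my picture. The angle N3-H3-O5 is 164° in the transition structure, and the angle Ru1-H1-C4 measures 150° in the transition state. I end with two limits. No bond lengths are given for the start and the end, as too few were checked. A stop on the way, at an ion pair in which only the hydride has moved, is not ruled out by this method, and it would mean a second saddle point.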